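`COc1ccc([C:6]2=[CH:8][S:9][C@@H:3]2C)cc1>>COc1ccc(/[C:6]([CH:8]=[S:9])=[CH:3]\C)cc1`

`CC(=O)O[C:6]1=[CH:8][S:9][C@H:3]1C>>CC(=O)O/[C:6]([CH:8]=[S:9])=[CH:3]\C`

One class holds both reactions shown: taken from left to right as drawn, either one is a four-electron ring opening of a 2H-thiete.

One swap between the two: the 4-methoxyphenyl member has a 4-methoxyphenyl group on C6, and the acetoxy member has an acetoxy group there. Left-hand side, for both: a four-membered ring of three carbons and one sulfur, with one ring double bond and a methyl group on the saturated ring carbon. In labels, the ring runs C6, C8, S9, C3 and back to C6; C6 and C8 share the double bond, and C3 carries the methyl group. Right-hand side, for both: no thiete ring left, just an open chain in its place, with S9 at its end.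

Bond changes, the same in both members: S9-C3 breaks. C6-C3 rises to a double bond. S9-C8 rises to a double bond. C8-C6 drops to a single bond.

Where the changed group sits: on C6 on both sides, directly on an atom whose bonds change. In the 4-methoxyphenyl member a ring carbon of the group is bonded to C6, and the methoxy oxygen is further off, at the opposite ring position. In the acetoxy member the atom bonded to C6 is the ester oxygen.

Which member has the lower, that is the more negative, reaction energy is said only for differences above 1.0 kcal/mol; the four numbers rest on the structures optimised at B3LYP-D3(BJ)/def2-SVP; only the level changes; the reaction energies stay electronic and in the gas phase; for both members the reaction energy is taken between the reactant and the product, each at its lowest located minimum, right-hand side less left-hand side.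

The 4-methoxyphenyl member's reaction energy at B3LYP-D3(BJ)/def2-SVP amounts to -4.3 kcal/mol, the acetoxy member's to -9.4 kcal/mol; the two differ by 5.1 kcal/mol, with the acetoxy member the lower.

At B3LYP-D3(BJ)/def2-TZVP the reaction energy of the 4-methoxyphenyl member is -4.3 kcal/mol and that of the acetoxy member -9.1 kcal/mol, so that the acetoxy member lies 4.8 kcal/mol lower.

Run the acetoxy member's reaction forwards and the 4-methoxyphenyl member's backwards, on paper: the energy of that exchange is the acetoxy member's reaction energy less the 4-methoxyphenyl member's.

From B3LYP-D3(BJ)/def2-SVP to B3LYP-D3(BJ)/def2-TZVP, 0.0 kcal/mol is the shift of the 4-methoxyphenyl member's reaction energy and +0.3 kcal/mol that of the acetoxy member's; with its sign, the difference is -5.1 kcal/mol before and -4.8 kcal/mol after the change, 0.3 kcal/mol apart.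

The count for this class covers 120 pairs built from 97 reactions: 0.5 kcal/mol is the median size of a difference's change, 0.3 kcal/mol that of a reaction energy's shift; in eight pairs out of ten the change is 1.0 kcal/mol or less; 87 pairs can be ranked at B3LYP-D3(BJ)/def2-SVP, and at B3LYP-D3(BJ)/def2-TZVP the ranking is unchanged in 84, reversed in none and lost, as too close, in 3; the pairs counted for the class include this pair.

If a further pair from the class is to be judged, no correction is applied: the difference at B3LYP-D3(BJ)/def2-SVP is taken over at B3LYP-D3(BJ)/def2-TZVP, and eight times out of ten that misses by 1.0 kcal/mol or less; in 84 of the 87 ranked pairs the lower member stays the same; here the difference is no steadier than a single reaction energy, whose median shift is 0.3 kcal/mol against 0.5 kcal/mol; the accuracy of either level is not what these counts test.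

In this pair the difference changes by 0.3 kcal/mol, within the rule's 1.0 kcal/mol; the ranking is the same both times: the acetoxy member lies lower at B3LYP-D3(BJ)/def2-SVP and at B3LYP-D3(BJ)/def2-TZVP.

How often such an estimate holds was counted on some computed cases of the class; for further cases it may hold less often.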